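In `C[C:4]1=[CH:5][CH:2]=[C:1]([N+](=O)[O-])[CH2:6][S:3](=O)(=O)[CH2:7]1>>C[C:4](/[CH:5]=[CH:2]\[C:1]([N+](=O)[O-])=[CH2:6])=[CH2:7].O=[S:3]=O`, a nitro group sits on C1, the ring neighbour of the reacting carbon C6, and a methyl group sits on C4, the ring neighbour of the reacting carbon C7. As drawn, from left to right, this step is a cheletropic loss of sulfur dioxide from a 2,7-dihydrothiepine 1,1-dioxide to a hexa-1,3,5-triene whose middle double bond is cis along the chain. The reactant is a seven-membered ring made of S3, C6, C1, C2, C5, C4 and C7. S3 carries two oxygens, each drawn with a double bond, and has C6 and C7 as its two carbon partners. C6 and C7 are methylene carbons, each with two hydrogens, while C2 and C5 each carry one hydrogen. Two bonds break, C6-S3 and C7-S3, and no bond forms. S3 leaves with its two oxygens as sulfur dioxide. C6-C1 rises to a double bond, C2-C5 rises to a double bond, and C4-C7 rises to a double bond. C1-C2 drops to a single bond, and C5-C4 drops to a single bond. The open chain has a methylene end at C6 and another at C7. The structures are the gas-phase ones throughout, and a solvent model is laid on them in single-point calculations; every barrier here is an electronic energy at B3LYP-D3(BJ)/def2-SVP; as its zero a barrier has the reactant at its lowest located minimum. For this step the calculation gives a barrier of 20.5 kcal/mol in the gas phase and of 21.2 kcal/mol in a conductor-like polarizable continuum model of toluene, a shift of +0.7 kcal/mol with the change of medium. Across the 137 steps counted in this class, the median shift of the barrier is +0.6 kcal/mol; eight of ten lie between +0.1 kcal/mol and +0.8 kcal/mol; this step belongs to those counted and lies within that span. Should a further step of the class come up, the barrier in the gas phase plus 0.6 kcal/mol serves as the estimate of the one in the conductor-like model of toluene, the margin being 0.5 kcal/mol (so far does the span reach from its median); such a margin leaves the continuum model's own error aside; at 0.5 kcal/mol the margin is over half of the median's 0.6 kcal/mol: the rule says which way the barrier shifts rather than how far. For the step at hand, 20.5 kcal/mol plus 0.6 kcal/mol gives 21.1 kcal/mol; the calculation in the conductor-like model of toluene gives 21.2 kcal/mol; the gap, 0.1 kcal/mol, lies inside the margin; without the 0.6 kcal/mol of the rule the gap is 0.7 kcal/mol. On the same geometries the more reliable ωB97M-V/def2-TZVP gives this step a gas-phase barrier of 36.7 kcal/mol.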